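`F[C:5]F.C[C:1](Cl)=[CH2:3]>>C[C@@:1]1(Cl)[C:5](F)(F)[CH2:3]1`

`F[C:5]F.C[C:1](C1CC1)=[CH2:3]>>C[C@:1]1(C2CC2)[C:5](F)(F)[CH2:3]1`

As drawn, from left to right, either reaction is an addition of a singlet carbene to an alkene (cyclopropanation).

The chloro member and the cyclopropyl member differ at one spot: the chloro member has a chlorine on C1, and the cyclopropyl member has a cyclopropyl group there. Everything else in the two drawings is shared. The carbene is difluorocarbene, a single carbon, C5, carrying two fluorines. In the alkene, C1 is double-bonded to C3, a terminal methylene, and C1 also holds a methyl group. Two bonds form in both reactions: C5-C3 and C5-C1. No atom is lost, and C3-C1 drops to a single bond. The changed group stands directly on C1, one of the two alkene carbons that takes a new bond. Each product is a cyclopropane. C5 is its difluorinated ring carbon, C3 its methylene, and C1 the ring carbon holding the methyl group and the changed group.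

No lower barrier is named where the two lie within 1.0 kcal/mol; the energies at both levels rest on the geometries optimised at B3LYP-D3(BJ)/def2-SVP; all barriers here are electronic energies in the gas phase; for either member a barrier is the height above the separated molecules.

The barriers at M06-2X/def2-TZVP are 5.4 kcal/mol for the chloro member and 2.4 kcal/mol for the cyclopropyl member: the two lie 3.0 kcal/mol apart, and the cyclopropyl member has the lower barrier.

At ωB97M-V/def2-TZVP the barrier is 7.8 kcal/mol for the chloro member and 4.9 kcal/mol for the cyclopropyl member; the cyclopropyl member's is the lower by 2.9 kcal/mol.

Going from M06-2X/def2-TZVP to ωB97M-V/def2-TZVP, the barrier of the chloro member moves by +2.4 kcal/mol, that of the cyclopropyl member by +2.5 kcal/mol; the gap between the two, counted as the cyclopropyl member's barrier less the chloro member's, changes from -3.0 kcal/mol to -2.9 kcal/mol, by 0.1 kcal/mol.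

Across 104 counted pairs of 75 reactions in this class, 2.3 kcal/mol is the median size of a barrier's move and 0.1 kcal/mol that of a gap's; eight of ten gaps move by 0.2 kcal/mol or less; counted over the 74 pairs whose gap is called at M06-2X/def2-TZVP: the same order at ωB97M-V/def2-TZVP in 69, the other order in none, too close to call in 5; this pair is one of those counted.

Turning to a further pair of the class, the gap at ωB97M-V/def2-TZVP is usually found within 0.2 kcal/mol of the gap at M06-2X/def2-TZVP; against a gap's 0.1 kcal/mol, a barrier's own median move is 2.3 kcal/mol: twice as much or more; none of these numbers says how accurate either level is.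

Worked on this pair: a move of 0.1 kcal/mol, within the 0.2 kcal/mol that eight of ten keep; the cyclopropyl member has the lower barrier at M06-2X/def2-TZVP and at ωB97M-V/def2-TZVP alike: the order holds.

How often such an estimate holds was counted on some computed cases of the class; for further cases it may hold less often.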